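A: How much does the barrier of this step differ from one level of theory to another?

B: Start with the drawing: `N#C[C:5]1=[C:2](C#N)[C@@H:11]2[CH2:8][CH2:1][C@H:4]1[CH:9]=[C:3]2c1ncco1>>N#C[c:5]1[c:2](C#N)[cH:11][c:3](-c2ncco2)[cH:9][cH:4]1.[CH2:8]=[CH2:1]`. In the reactant, C2 and C5 are joined by a double bond, and each of them carries a cyano group. C3 carries the oxazole ring and is double-bonded to C9, which bears only a hydrogen. The bridgehead C11 is bonded to C2 and C3, the bridgehead C4 to C5 and C9, and the two methylene carbons C1 and C8 span the bridgeheads. C11-C8 and C4-C1 break. C1-C8 rises to a double bond and leaves as the alkene, and the ring through C2, C5, C4, C9, C3 and C11 becomes the benzene ring of the product.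

As drawn, from left to right, this step is a retro-Diels-Alder loss of an alkene from a bicyclooctadiene to an arene.

The saddle point and the minima on both sides were optimised at B3LYP-D3(BJ)/def2-SVP, and every other level is a single point on those geometries. What does going to each of those levels do to the barrier? How high is the barrier at each of them? And what is the reaction energy at each?

Let us fix the convention: barriers are counted from the reactant at its lowest located minimum; unless something else is named they are given in electronic energy, in the gas phase, at B3LYP-D3(BJ)/def2-SVP.

Two of the other levels share one functional and differ in basis set. In electronic energy in the gas phase, the change from B3LYP-D3(BJ)/def2-SVP to M06-2X/6-31G(d)//B3LYP-D3(BJ)/def2-SVP raises the barrier, counted from the reactant at its lowest located minimum, by 5.0 kcal/mol. Next, in electronic energy in the gas phase, the change from B3LYP-D3(BJ)/def2-SVP to M06-2X/6-311+G(d,p)//B3LYP-D3(BJ)/def2-SVP raises the barrier, counted from the reactant at its lowest located minimum, by 3.3 kcal/mol. The remaining two levels share a basis set and differ in functional. In electronic energy in the gas phase, the change from B3LYP-D3(BJ)/def2-SVP to ωB97X-D/def2-TZVP//B3LYP-D3(BJ)/def2-SVP raises the barrier, counted from the reactant at its lowest located minimum, by 6.4 kcal/mol. Next, in electronic energy in the gas phase, the change from B3LYP-D3(BJ)/def2-SVP to ωB97M-V/def2-TZVP//B3LYP-D3(BJ)/def2-SVP raises the barrier, counted from the reactant at its lowest located minimum, by 5.9 kcal/mol.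

Now the barriers themselves, in that order. The calculation begins from a barrier of 31.0 kcal/mol in electronic energy above the reactant at its lowest located minimum at B3LYP-D3(BJ)/def2-SVP in the gas phase. Then comes a barrier of 36.0 kcal/mol in electronic energy above the reactant at its lowest located minimum at M06-2X/6-31G(d)//B3LYP-D3(BJ)/def2-SVP in the gas phase. Its partner in the pair gives a barrier of 34.3 kcal/mol in electronic energy above the reactant at its lowest located minimum at M06-2X/6-311+G(d,p)//B3LYP-D3(BJ)/def2-SVP in the gas phase. From the other pair we have a barrier of 37.4 kcal/mol in electronic energy above the reactant at its lowest located minimum at ωB97X-D/def2-TZVP//B3LYP-D3(BJ)/def2-SVP in the gas phase. Beside it stands a barrier of 36.9 kcal/mol in electronic energy above the reactant at its lowest located minimum at ωB97M-V/def2-TZVP//B3LYP-D3(BJ)/def2-SVP in the gas phase.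

Now the reaction energies, for the reactant set against the arene and the alkene. The computed starting entry is a 5.1 kcal/mol reaction energy in electronic energy between the separate, relaxed molecules of the two sides at B3LYP-D3(BJ)/def2-SVP in the gas phase. Then comes a 9.5 kcal/mol reaction energy in electronic energy between the separate, relaxed molecules of the two sides at M06-2X/6-31G(d)//B3LYP-D3(BJ)/def2-SVP in the gas phase. Its partner gives a 7.1 kcal/mol reaction energy in electronic energy between the separate, relaxed molecules of the two sides at M06-2X/6-311+G(d,p)//B3LYP-D3(BJ)/def2-SVP in the gas phase. From the other pair we have a 6.4 kcal/mol reaction energy in electronic energy between the separate, relaxed molecules of the two sides at ωB97X-D/def2-TZVP//B3LYP-D3(BJ)/def2-SVP in the gas phase. Beside it stands a 7.7 kcal/mol reaction energy in electronic energy between the separate, relaxed molecules of the two sides at ωB97M-V/def2-TZVP//B3LYP-D3(BJ)/def2-SVP in the gas phase.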